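The bond to be broken in `CO[C@@:3]1(C(C)C)[CH:6]=[CH:2][C:7]1=O>>CO/[C:3](C(C)C)=[CH:6]\[CH:2]=[C:7]=O` is C7-C3, and no bond has to be made between atoms that are unbonded on the left.

As drawn, from left to right, this step is an electrocyclic ring opening of a cyclobutenone to a vinylketene.

The left side, `CO[C@@:3]1(C(C)C)[CH:6]=[CH:2][C:7]1=O`, is a four-membered carbocycle holding one ketone carbonyl and one ring double bond. The right side, `CO/[C:3](=[CH:6]\[CH:2]=[C:7]=O)C(C)C`, is an open chain with no ring, and it ends in a ketene unit of two cumulated double bonds. C7 is the carbonyl carbon of the reactant, and C3 is the saturated ring carbon bonded to it. C3 carries a methoxy group and an isopropyl group, and in the drawing of the reactant it is a stereocentre. C2 and C6 each bear one hydrogen. C7-C2 rises to a double bond, and C7 becomes the central carbon of the ketene unit. C6-C3 rises to a double bond. C3 is then an alkene carbon, and its stereocentre is gone. C2-C6 drops to a single bond, and this bond links the alkene to the ketene unit. On the C6-C3 double bond, the drawing places the methoxy group cis to the ketene unit and the isopropyl group trans to it.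

The two reaction energies told here are taken between the reactant and the product, each at its lowest located minimum, as the product side's energy less the reactant side's; everything here is at B3LYP-D3(BJ)/def2-SVP in the gas phase, the geometries and harmonic frequencies too; in this class one molecule becomes another. This step has an electronic reaction energy of -9.0 kcal/mol; with zero-point energy it stands at -9.5 kcal/mol: a correction of -0.5 kcal/mol. With the count of molecules unchanged no vibration is won from free motion or lost to it; each vibration holds zero-point energy even at absolute zero, and the correction comes from how stiff the vibrations are on either side. Whatever the class, over 14,077 computed steps in which one molecule becomes another, the largest with 26 non-hydrogen atoms, 0.0 kcal/mol is the median correction, and from -0.9 kcal/mol to +1.8 kcal/mol lie four in five; a step of an unknown class can go by its electronic reaction energy alone, give or take 1.8 kcal/mol. Among 919 counted steps of this class the median correction is -1.0 kcal/mol; -1.3 kcal/mol to -0.6 kcal/mol holds four in five; this step's own correction lies over that range. With the class known, take 1.0 kcal/mol off a further step's electronic reaction energy to get the one with zero-point energy, with a margin of 0.4 kcal/mol (how far that range reaches from its median); it is the correction's spread that the margin measures: how accurate the reaction energy is at this level is another matter. Here the rule by the count of molecules leaves -9.0 kcal/mol as it stands, and the calculation gives -9.5 kcal/mol: a gap of 0.5 kcal/mol, inside that rule's margin of 1.8 kcal/mol. By the class's median, -9.0 kcal/mol less 1.0 kcal/mol, the estimate for this step is -10.0 kcal/mol: a gap of 0.5 kcal/mol to the computed -9.5 kcal/mol, outside the class's margin of 0.4 kcal/mol; of the two rules neither lands nearer.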